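Let us begin with what you can read off the drawing, reacting atoms labelled: `O=[N+]([O-])c1ccc(-c2ccc(-[c:5]3[o:2][c:7](=O)[s:3][n:4]3)cc2)cc1>>O=[C:7]=[O:2].O=[N+]([O-])c1ccc(-c2ccc([C:5]#[N+:4][S-:3])cc2)cc1`. The step drawn here, read from left to right, is a loss of carbon dioxide from a 1,3,4-oxathiazol-2-one to a nitrile sulfide.

What sits on the reacting atoms of the reactant, `O=[c:7]1[o:2][c:5](-c2ccc(-c3ccc([N+](=O)[O-])cc3)cc2)[n:4][s:3]1`? Take C5 to begin with. It carries a benzene ring, that ring carries a second benzene ring in the para position, and the second ring bears a nitro group, again para. Its two remaining neighbours are O2 and N4, both members of the heterocycle. And C7? It is the carbonyl carbon of the ring: it bears an exocyclic oxygen and is bonded to O2 and S3. S3 carries no substituent at all; its two neighbours are C7 and N4. How large is the heterocycle? Count round it and you reach five members.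

Which bonds change? Two ring bonds break, C5-O2 and S3-C7. Cut the ring at those two places and you have two fragments. One holds C7 with its two oxygens, and here C7-O2 rises to a double bond, giving the linear carbon dioxide, `O=C=O`. What is left of the ring? The other fragment, `O=[N+]([O-])c1ccc(-c2ccc([C:5]#[N+:4][S-:3])cc2)cc1`, is an open chain of C5, N4 and S3. C5-N4 is now drawn as a triple bond, and C5 bears the benzene ring as its one substituent. N4 carries a formal positive charge. S3, bonded to N4 alone, carries a formal negative charge. The two benzene rings and the nitro group are drawn the same on both sides of the arrow.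

Gas phase, electronic energies, barriers from the reactant at its lowest located minimum; the geometries come from B3LYP-D3(BJ)/def2-SVP. This step's barrier is 41.0 kcal/mol at M06-2X/def2-TZVP and 42.1 kcal/mol at ωB97M-V/def2-TZVP: it moves by +1.1 kcal/mol. Among the 170 steps of its class computed alike the median move is +1.1 kcal/mol; between +0.7 kcal/mol and +1.2 kcal/mol lie eight of ten: this step lies inside that span. In eight of ten or more of these steps the class's median, added to the barrier at M06-2X/def2-TZVP, gave the barrier at ωB97M-V/def2-TZVP to within 0.4 kcal/mol: on a next step of the class computed alike allow for that much. For this step the sum is 42.1 kcal/mol and the barrier at ωB97M-V/def2-TZVP 42.1 kcal/mol: 0.0 kcal/mol apart, within the allowance; taken as it is, the barrier at M06-2X/def2-TZVP misses that at ωB97M-V/def2-TZVP by 1.1 kcal/mol; this step is itself among the 170 steps counted.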